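`Cl[C:6](=[CH2:9])[CH:5]=[O:4].C1C[CH:7]=[CH:3]1>>Cl[C:6]1=[CH:5][O:4][C@@H:7]2CC[C@@H:3]2[CH2:9]1`

`F[C:6](=[CH2:9])[CH:5]=[O:4].C1C[CH:7]=[CH:3]1>>F[C:6]1=[CH:5][O:4][C@@H:7]2CC[C@@H:3]2[CH2:9]1`

The two reactions drawn here belong to one class: read from left to right, each is a hetero-Diels-Alder reaction of a heterodiene with an alkene.

The single change between the two structures sits on C6: the chloro member has a chlorine atom there, the fluoro member a fluorine atom. In each, that carbon belongs to a small unsaturated aldehyde, a heterodiene running C9, C6, C5, O4, with a methylene end at C9 and the aldehyde carbon C5 bearing O4. The partner in both is cyclobutene, a four-membered ring with its double bond between C3 and C7. In both reactions two bonds form: C9-C3 and O4-C7. Each of C9-C6, C5-O4 and C3-C7 drops to a single bond, and C6-C5 rises to a double bond. C6 is an inner carbon of the heterodiene: it takes part in neither new bond and stands directly next to C9, the carbon that bonds to C3. Each product is a six-membered ring of O4, C5, C6, C9, C3 and C7, sharing C3 and C7 with the four-membered ring, and its halogen stays on C6.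

The numbers compared are barriers at B3LYP-D3(BJ)/def2-SVP in the gas phase; for either member a barrier is the height above the separated molecules; a gap is called only where it is larger than 1.0 kcal/mol; one set of geometries, from B3LYP-D3(BJ)/def2-SVP, serves both kinds of energy, and the harmonic frequencies come from there too; the free energies are for 298.15 K, each molecule taken as an ideal gas at 1 atm; at the saddle point the two molecules move as one: of two molecules' translation and rotation only one molecule's is left, and the free energy counts that loss where the electronic energy does not.

The chloro member's barrier stands at 11.9 kcal/mol and the fluoro member's at 14.5 kcal/mol in electronic energy; the chloro member's is the lower by 2.6 kcal/mol.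

The chloro member comes to a barrier of 26.3 kcal/mol in free energy, the fluoro member to one of 28.6 kcal/mol; between the two lies a gap of 2.3 kcal/mol, the chloro member being the lower.

With the change of the kind of energy the chloro member's barrier moves by +14.4 kcal/mol and the fluoro member's by +14.1 kcal/mol; the gap, the fluoro member's barrier less the chloro member's, goes from +2.6 kcal/mol to +2.3 kcal/mol: a move of 0.3 kcal/mol.

Over 110 counted pairs, made of 138 reactions of this class, the median size of a barrier's move is 14.5 kcal/mol, that of a gap's move 0.2 kcal/mol; 0.4 kcal/mol or less holds for eight of ten gaps; among the 65 pairs with a called gap in electronic energy the order is the same in free energy for 64, the other way round for none and too close to call for 1; this pair is among those counted.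

If a further pair of this class is in question, the gap in electronic energy carries over to free energy as it is, within 0.4 kcal/mol in eight cases of ten; the barriers themselves move at least twice as far: 14.5 kcal/mol in the median against 0.2 kcal/mol; these numbers are on the change of the kind of energy alone, not on how true the harmonic treatment is.

For this pair the gap's move is 0.3 kcal/mol: within the 0.4 kcal/mol of eight in ten; the order of the two holds, with the chloro member the lower in electronic energy as in free energy.

How often such an estimate holds was counted on some computed cases of the class; for further cases it may hold less often.

B3LYP-D3(BJ)/def2-SVP puts the electronic barriers too low: on the same geometries ωB97M-V/def2-TZVP gives 18.8 kcal/mol for the chloro member and 21.6 kcal/mol for the fluoro member.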